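Let us begin with what the forecaster could see. It had the two structures and the list of bonds that change, and it had no number from the calculation. We write the step on the board: `C[C:6](N)=[O:8].C[CH:5](C)[CH:3]=O>>C[C:6](N)([O:8][CH:3]=O)[CH:5](C)C`. Partner A is `C[CH:5](C)[CH:3]=O`, which bears C3 and C5, and partner B is `C[C:6](N)=[O:8]`, which bears C6 and O8.

Reading the drawing, C3 is the aldehyde carbon of partner A, and it carries C5, the isopropyl carbon with its two methyl groups. C6 is the amide carbon of partner B, bearing a methyl group and the amino group, and O8 is its carbonyl oxygen. C5-C3 breaks, C5-C6 forms and C3-O8 forms, while C6-O8 drops to a single bond. The reacting atoms C3, C5, C6 and O8 make a ring of four atoms at the transition state. In the product, C6 has four single bonds, to the methyl group, the amino nitrogen, C5 and O8, and O8 now carries C3 with its remaining carbonyl oxygen.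

What can be made of that with no numbers? The forecaster judged a four-center exchange of this kind to be awkward in geometry and poorly matched electronically. It reasoned that the step would have to break a strong carbon-carbon bond with essentially no assistance, and it inferred its barrier from that burden. The forecaster expected the step to run uphill because the amide would give up its conjugation and one carbonyl pi bond in exchange for two sigma bonds. It concluded that the transition state should resemble the product and be late. The forecaster expected C3-O8 to be fairly short already, because oxygen attack on a formyl carbon should be the easier half. C5-C6 should stay the longer of the two, since the alkyl migration to the amide carbon would lag.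

Now to the climb itself. The level is ωB97M-V/def2-TZVP//B3LYP-D3(BJ)/def2-SVP in the gas phase and the energies are given in electronic energy, unless something else is named; a barrier is counted from the complex of the two partners. In the calculation we arrive at a barrier in electronic energy above the complex of the two partners at ωB97M-V/def2-TZVP//B3LYP-D3(BJ)/def2-SVP in the gas phase that comes to 77.3 kcal/mol. The blind forecast of 58.0 kcal/mol for the barrier in electronic energy above the complex of the two partners at ωB97M-V/def2-TZVP//B3LYP-D3(BJ)/def2-SVP in the gas phase came out 19.3 kcal/mol too low. Following the atoms along the way, we note that the path has a single stage. On the board beside it we put a reaction energy of 1.8 kcal/mol in electronic energy between the minima at the two ends of the path at ωB97M-V/def2-TZVP//B3LYP-D3(BJ)/def2-SVP in the gas phase.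

Next we look at the geometry of the ring. The carbon-carbon bond of partner A starts from a C5-C3 distance of 1.52 Å at the reactant end of the path, and the optimised structure has a C5-C3 distance of 2.13 Å at the transition state. The new carbon-carbon bond is headed for a C5-C6 distance of 1.56 Å at the product end of the path, and the optimised structure shows a C5-C6 distance of 2.43 Å at the transition state. The forecast of 2.15 Å for C5-C6 came out 0.28 Å too short. On the oxygen side the target is a C3-O8 distance of 1.33 Å at the product end of the path, and the computed structure has a C3-O8 distance of 1.54 Å at the transition state. The forecast of 1.75 Å for C3-O8 came out 0.21 Å too long.

Before we turn to the electrons, a word on terms: by bond order is meant the Wiberg bond order in the IAO basis, by charge the IAO charge, at B3LYP-D3(BJ)/def2-SVP. Charge passes between the partners: partner B has given up 0.21 e of charge at the transition state, and partner A has taken up 0.21 e of charge at the transition state. We set a charge of -0.13 e on C5 at the reactant end of the path beside a charge of -0.26 e on C5 at the transition state. For the oxygen the pair is a charge of -0.51 e on O8 at the reactant end of the path and a charge of -0.41 e on O8 at the transition state.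

Now the bonds themselves. The two forming ones show C5-C6 with a bond order of 0.24 and C3-O8 with a bond order of 0.68. Beside them we write C5-C3 with a bond order of 0.39 and C6-O8 with a bond order of 1.13. How far has each bond travelled? C5-C6 has covered 26% of the way to its product bond order; C3-O8 has covered 59% of the way to its product bond order; C5-C3 has covered 60% of the way to its product bond order. At the transition state, C3-O8 is further along than C5-C6, and at the transition state, C5-C3 is further along than C5-C6. C5-C3 and C3-O8 are about equally far along at the transition state. On average the three forming and breaking bonds stand at 48% of their change in bond order at the transition state. The blind forecast that the transition state would be late does not hold: this is a central transition state.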